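`C[C:8]#[N+:4][N-:7][C:1](C(F)(F)F)=[C:6](C)[CH3:5]`

As drawn, C8 carries a methyl group and C5 is itself a methyl carbon, bonded to C6, which bears a second methyl group; C1, the neighbour of C6, holds the trifluoromethyl group and is bonded to N7. The step as drawn is `C[C:8]#[N+:4][N-:7][C:1](C(F)(F)F)=[C:6](C)[CH3:5]>>C/[CH:8]=[N:4]/[N:7]=[C:1](/C(F)(F)F)[C:6](C)=[CH2:5]`. As drawn, from left to right, this step is a [1,6] shift of hydrogen from a methyl group, cis to the dipole on the far carbon of the vinyl group, to the nitrile carbon of an N-vinyl nitrile imine, giving an azine. This shift is one of two rival steps of this nitrile imine, and this calculation does not show it to beat the other, ring closure to a 4H-pyrazole. The reactant is a nitrile imine with its vinyl group on N7: C8 is triply bonded to N4, which has the formal positive charge, N7 has the formal negative charge, and C1 and C6 share the carbon-carbon double bond of the vinyl group. The product is an azine that has lost both formal charges, and its C8 carries the former H5 beside the methyl group. One bond is new on the product side, H5-C8, and one is gone, H5-C5, which leaves C5 as a methylene end. The C5-C6 bond rises to a double bond, and the C1-N7 bond rises to a double bond. The C6-C1 bond drops to a single bond. The N4-C8 bond is drawn triple on the reactant side and double on the product side. Reaction energies are differences between the reactant and the product, each at its lowest located minimum; the energies are electronic, in the gas phase; the geometries come from B3LYP-D3(BJ)/def2-SVP and stay the same at both levels. The reaction energy of this step is -18.9 kcal/mol at B3LYP-D3(BJ)/def2-SVP, -20.3 kcal/mol at B3LYP-D3(BJ)/def2-TZVP; the shift is -1.4 kcal/mol. Among the 99 steps counted for this class, the median shift is -1.4 kcal/mol and eight of ten fall between -1.9 kcal/mol and -0.7 kcal/mol; this step, one of those counted, lies inside that span. For a further step of this class, its reaction energy at B3LYP-D3(BJ)/def2-SVP less 1.4 kcal/mol stands for the one at B3LYP-D3(BJ)/def2-TZVP; 0.7 kcal/mol is the margin (how far that span reaches from its median); such a margin covers the move from one level to the other and says nothing of the error left at the second. On this step -18.9 kcal/mol less 1.4 kcal/mol gives -20.3 kcal/mol, which is the value computed at B3LYP-D3(BJ)/def2-TZVP to the tenth; if the 1.4 kcal/mol is left out, the gap comes to 1.4 kcal/mol.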